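Take the drawing the forecaster started from: `Cl/[CH:8]=[CH:9]/[CH:5]=[CH2:7].Fc1c(F)c(F)c(C[CH:1]=[O:6])c(F)c1F>>Fc1c(F)c(F)c(C[C@@H:1]2[C@H:8](Cl)[CH:9]=[CH:5][CH2:7][O:6]2)c(F)c1F`. On first sight of it the forecaster reasoned that the aldehyde group would be a poor partner with no acid or metal to polarize it. As drawn, from left to right, this step is a hetero-Diels-Alder reaction of a diene with a heterodienophile. To fix the names, partner A is `[CH2:7]=[CH:5]/[CH:9]=[CH:8]/Cl`, which bears C5, C7, C8 and C9, and partner B is `[O:6]=[CH:1]Cc1c(F)c(F)c(F)c(F)c1F`, which bears C1 and O6.

Now read the structures with me. C8 carries the chlorine and C7 is the bare methylene end of the diene. C1 is the aldehyde carbon, joined through a methylene to a pentafluorophenyl ring. Two bonds form, C8-C1 and C7-O6, and a six-membered ring closes. C9-C5 rises to a double bond, and C1-O6, C8-C9 and C5-C7 each drop to a single bond.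

What did that suggest about the height of the climb? The forecaster argued that the methylene would insulate C1 from the pentafluorophenyl ring, which should then withdraw only weakly. It reasoned that the chlorine would stand in the way at the very carbon that must bond to C1. Bringing two molecules together should cost free energy on top, and the forecaster concluded that all of this would push the barrier up.

And the shape of the transition state? The forecaster reasoned that the oxygen would be the more nucleophilic end of the carbonyl and that C7 would be the more accessible carbon. It expected C7-O6 to be the shorter contact, since carbon-oxygen bonds are shorter anyway. It expected C8-C1 to stay the longer contact, with chlorine on one side and the benzyl arm on the other. The forecaster judged that both contacts would belong to bonds partly made, and it concluded that the transition state would be central.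

Now you can turn to the calculation. Here the level is ωB97M-V/def2-TZVP//B3LYP-D3(BJ)/def2-SVP in the gas phase, energies are told in free energy (low modes after Grimme, 1 atm) and a barrier is measured from the separated molecules, save where something else is named.

Begin with the orbitals each molecule brings to the encounter. Partner A has the HOMO of partner A at -6.5 eV at B3LYP-D3(BJ)/def2-SVP and the LUMO of partner A at -1.2 eV at B3LYP-D3(BJ)/def2-SVP. Partner B has the HOMO of partner B at -7.3 eV at B3LYP-D3(BJ)/def2-SVP and the LUMO of partner B at -1.5 eV at B3LYP-D3(BJ)/def2-SVP. Pair them across, and the gap from the HOMO of partner A to the LUMO of partner B at B3LYP-D3(BJ)/def2-SVP, 4.9 eV, is smaller than the gap from the HOMO of partner B to the LUMO of partner A at B3LYP-D3(BJ)/def2-SVP, 6.0 eV.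

Which way does the charge go? One convention comes in here: by bond order is meant the Wiberg bond order in the IAO basis, by charge the IAO charge, at B3LYP-D3(BJ)/def2-SVP. At the saddle point, partner A has given up 0.16 e of charge at the transition state, and partner B has taken up 0.16 e of charge at the transition state. Look at two atoms on the bonds being made. The aldehyde carbon appears as C1 with a charge of 0.28 e at the reactant end of the path, then as C1 with a charge of 0.17 e at the transition state. On the other side you have C7 with a charge of -0.28 e at the reactant end of the path, then C7 with a charge of -0.12 e at the transition state.

What does it cost to bend the two molecules into shape? The electronic distortion energy of partner A at B3LYP-D3(BJ)/def2-SVP in the gas phase, 28.1 kcal/mol, is larger than that of partner B, 15.2 kcal/mol. The full balance reads like this: the 28.1 kcal/mol of electronic energy to distort partner A, the 15.2 kcal/mol of electronic energy to distort partner B and the electronic interaction energy of -26.1 kcal/mol between them add up to the barrier of 17.2 kcal/mol in electronic energy above the separated molecules at B3LYP-D3(BJ)/def2-SVP in the gas phase.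

Next, the free energies, which are what you came for. Across the whole step the calculation has a -6.2 kcal/mol reaction energy at ωB97M-V/def2-TZVP//B3LYP-D3(BJ)/def2-SVP in the gas phase, in free energy (low modes after Grimme, 1 atm), between the separate, relaxed molecules of the two sides. The climb to the saddle point comes out as a barrier of 41.8 kcal/mol at ωB97M-V/def2-TZVP//B3LYP-D3(BJ)/def2-SVP in the gas phase, in free energy (low modes after Grimme, 1 atm), above the separated molecules. The blind forecast of 34.0 kcal/mol for the barrier in free energy (low modes after Grimme, 1 atm) above the separated molecules at ωB97M-V/def2-TZVP//B3LYP-D3(BJ)/def2-SVP in the gas phase proved 7.8 kcal/mol too low.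

What about the geometry? Take the carbon-carbon contact. The optimised structure has C8-C1 at 2.07 Å at the transition state, on the way to C8-C1 at 1.54 Å at the product end of the path. The blind forecast of 2.25 Å for C8-C1 at the transition state proved 0.18 Å too long.

And the oxygen side? Here the saddle point shows C7-O6 at 1.97 Å, on the way to C7-O6 at 1.42 Å at the product end of the path. The blind forecast of 2.05 Å for C7-O6 at the transition state proved 0.08 Å too long, which counts as a hit.

How far have the bonds come, then? The computed structure has a bond order of 0.45 for C8-C1 and a bond order of 0.40 for C7-O6. Put against the whole journey, C8-C1 stands at 46% of its change in bond order, and C7-O6 stands at 41% of its change in bond order. The two forming bonds have made 44% of their change in bond order on average, with a synchronicity of 0.94 at the transition state. Along the path the bonds change in one stage, and along the path C8-C1 and C7-O6 change together. The blind forecast that the transition state would be central holds: this is a central transition state.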